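`C[C:4]([CH3:9])=[C:5](C)[C:7](c1ccc(C(F)(F)F)cc1)=[O:3]`

The ketone carries its reacting atoms close together. C7 is the carbonyl carbon, double-bonded to O3 and bearing a phenyl ring with a trifluoromethyl group at its para position. Next to it stands C5, which bears one methyl group and is double-bonded to C4. C4 bears two methyl groups, and one of these, C9, holds H9. The step as drawn is `C[C:4]([CH3:9])=[C:5](C)[C:7](c1ccc(C(F)(F)F)cc1)=[O:3]>>C[C:4](=[CH2:9])/[C:5](C)=[C:7](/c1ccc(C(F)(F)F)cc1)[OH:3]`.

As drawn, from left to right, this step is a [1,5] sigmatropic shift of hydrogen from a methyl group, cis to the carbonyl group, to the oxygen of an enone or enal, giving a dienol.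

Two bonds to hydrogen are involved: H9-C9 breaks and H9-O3 forms. The drawn structures show the rest of the change. C9-C4 rises to a double bond, C4-C5 drops to a single bond, C5-C7 rises to a double bond, and C7-O3 drops to a single bond.

From these structures alone, what height of barrier would one expect? The forecaster reasoned that the transition state would demand an ordered geometry and a partly broken carbon-hydrogen bond. It expected the oxygen to be a good acceptor for the hydrogen, which should ease the transfer. The forecaster thought the trifluoromethyl group would make O3 a slightly poorer acceptor and would raise the barrier a little. For the end of the step, the forecaster reasoned that an enol should lie above its carbonyl tautomer. It expected the conjugation of the dienol with the aryl ring and the new diene to offset only part of what the carbonyl pi bond and the tetrasubstituted alkene had provided. The step should therefore end uphill.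

Unless something else is named, barriers are counted from the reactant at its lowest located minimum and given in electronic energy, in the gas phase, at ωB97M-V/def2-TZVP//B3LYP-D3(BJ)/def2-SVP.

The calculation finds a barrier of 31.6 kcal/mol at ωB97M-V/def2-TZVP//B3LYP-D3(BJ)/def2-SVP in the gas phase, in electronic energy, above the reactant at its lowest located minimum.

The blind forecast of 34.0 kcal/mol for the barrier in electronic energy above the reactant at its lowest located minimum at ωB97M-V/def2-TZVP//B3LYP-D3(BJ)/def2-SVP in the gas phase proved 2.4 kcal/mol too high.

That same saddle point can be quoted in other kinds of energy. The next term brings a barrier of 29.0 kcal/mol at ωB97M-V/def2-TZVP//B3LYP-D3(BJ)/def2-SVP in the gas phase, in electronic energy with zero-point energy, above the reactant at its lowest located minimum. The enthalpy of activation is the enthalpy difference between the saddle point and the reactant, which includes vibrational and thermal terms on top of the electronic energy. The step then has a barrier of 28.2 kcal/mol at ωB97M-V/def2-TZVP//B3LYP-D3(BJ)/def2-SVP in the gas phase, in enthalpy, above the reactant at its lowest located minimum. Next comes a barrier of 30.1 kcal/mol at ωB97M-V/def2-TZVP//B3LYP-D3(BJ)/def2-SVP in the gas phase, in free energy (harmonic, 1 atm), above the reactant at its lowest located minimum. A second treatment of the vibrations yields a barrier of 29.8 kcal/mol at ωB97M-V/def2-TZVP//B3LYP-D3(BJ)/def2-SVP in the gas phase, in free energy (low modes after Grimme, 1 atm), above the reactant at its lowest located minimum. On the other standard state, the two treatments give a barrier of 30.1 kcal/mol at ωB97M-V/def2-TZVP//B3LYP-D3(BJ)/def2-SVP in the gas phase, in free energy (harmonic, 1 M), above the reactant at its lowest located minimum and a barrier of 29.8 kcal/mol at ωB97M-V/def2-TZVP//B3LYP-D3(BJ)/def2-SVP in the gas phase, in free energy (low modes after Grimme, 1 M), above the reactant at its lowest located minimum.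

What remains is where the step leads. The step has a 10.7 kcal/mol reaction energy at B3LYP-D3(BJ)/def2-SVP in the gas phase, in electronic energy, between the minima at the two ends of the path. The path shows a 10.2 kcal/mol reaction energy at ωB97M-V/def2-TZVP//B3LYP-D3(BJ)/def2-SVP in the gas phase, in electronic energy, between the minima at the two ends of the path. The step carries a 10.1 kcal/mol reaction energy at ωB97M-V/def2-TZVP//B3LYP-D3(BJ)/def2-SVP in the gas phase, in electronic energy, between the reactant and the product, each at its lowest located minimum.

The blind forecast of 11.0 kcal/mol for the reaction energy in electronic energy between the reactant and the product, each at its lowest located minimum at ωB97M-V/def2-TZVP//B3LYP-D3(BJ)/def2-SVP in the gas phase proved 0.9 kcal/mol too high, which counts as a hit.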